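`C1CC1[N+:7](=[CH2:4])[O-:3].FC(F)(F)[CH:2]=[CH2:6]`

The nitrogen N7 of `C1CC1[N+:7](=[CH2:4])[O-:3]` carries three groups: a cyclopropyl ring, the methylene carbon C4 and the oxygen O3. N7 bears a formal positive charge and O3 a formal negative charge. In `FC(F)(F)[CH:2]=[CH2:6]` the carbon C2 holds the trifluoromethyl group and one hydrogen, and its partner in the double bond, C6, is a methylene end. The step is drawn as `C1CC1[N+:7](=[CH2:4])[O-:3].FC(F)(F)[CH:2]=[CH2:6]>>FC(F)(F)[C@H:2]1[CH2:4][N:7](C2CC2)[O:3][CH2:6]1`. As drawn, from left to right, this step is a 1,3-dipolar cycloaddition of a nitrone to an alkene. Two bonds form, C4-C2 and O3-C6. Thus the methylene carbon C4 joins the carbon that bears the trifluoromethyl group, and O3 joins the methylene end C6. C4-N7 drops to a single bond. C2-C6 drops to a single bond. The drawn product `FC(F)(F)[C@@H:2]1[CH2:6][O:3][N:7](C2CC2)[CH2:4]1` holds a ring of five atoms and carries no formal charges. Going round that ring from the oxygen, the sequence is O3, N7, C4, C2, C6. The cyclopropyl ring stays on N7, and the trifluoromethyl group stays on C2, which now stands between C4 and C6 and is a stereocentre. The computed transition state is the endo one, with the trifluoromethyl group as the reference group, and its reacting atoms form a ring of five atoms.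

For all that comes next, here the level is B3LYP-D3(BJ)/def2-SVP in the gas phase, energies are told in electronic energy and a barrier is measured from the complex of the two partners, save where something else is named. Throughout, by bond order is meant the Wiberg bond order in the IAO basis. Three matters remain open at this stage: how high the barrier stands, where the transition state lies on the path, and how far the forming bonds have come there. The pairs to watch along the path are C4 with C2 and O3 with C6: once 25% of the stretch of the path in which the bonds change lies behind, the electronic energy at B3LYP-D3(BJ)/def2-SVP in the gas phase has come to 7.4 kcal/mol above the complex of the two partners; C4-C2 measures 2.50 Å (bond order 0.13), O3-C6 measures 2.31 Å (0.16). Where does the transition state lie? The transition state lies at 53% of the stretch of the path in which the bonds change. How far have the two forming bonds come at that saddle point? The two forming bonds have made 41% of their change in bond order at the transition state, on average: by that measure (under 40% early, over 60% late) it is central; where it lies on the way, in per cent of the stretch, is another measure. How high does it stand? The calculation gives a barrier that comes to 12.3 kcal/mol above the complex of the two partners, in electronic energy at B3LYP-D3(BJ)/def2-SVP in the gas phase. Beside it stands a barrier that comes to 15.4 kcal/mol above the complex of the two partners, in electronic energy at ωB97M-V/def2-TZVP//B3LYP-D3(BJ)/def2-SVP in the gas phase. The path runs in one stage. Again the bonds to read are C4-C2 and O3-C6: once 75% of the stretch of the path in which the bonds change lies behind, the electronic energy at B3LYP-D3(BJ)/def2-SVP in the gas phase has come to 4.9 kcal/mol above the complex of the two partners; C4-C2 measures 1.87 Å (bond order 0.72), O3-C6 measures 1.82 Å (0.68). The path goes on beyond the point at 75% of that stretch: the energy there is still 25.8 kcal/mol above the minimum at the product end of the path. The step as a whole has a reaction energy of -20.9 kcal/mol between the minima at the two ends of the path, in electronic energy at B3LYP-D3(BJ)/def2-SVP in the gas phase.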